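Which bonds are new and which are altered in `CC[N+:2](=[CH2:1])[O-:6].c1coc(C[C:3]#[CH:8])n1>>CC[N:2]1[CH2:1][CH:8]=[C:3](Cc2ncco2)[O:6]1`, and what stands at the reacting atoms on each side?

On the left, `[CH2:1]=[N+:2]([O-:6])CC` has an ethyl group on N2, a methylene end, C1, double-bonded to N2, and O6 singly bonded to N2; N2 carries a positive formal charge and O6 a negative one. Its partner `[CH:8]#[C:3]Cc1ncco1` is a terminal alkyne: C8 bears one hydrogen, and C3 bears a methylene group that links it to the carbon between the oxygen and the nitrogen of an oxazole ring. As drawn, from left to right, this step is a 1,3-dipolar cycloaddition of a nitrone to an alkyne.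

The product `CC[N:2]1[CH2:1][CH:8]=[C:3](Cc2ncco2)[O:6]1` is a neutral molecule with a five-membered ring made up of N2, C1, C8, C3 and O6. Two bonds are new: C1-C8 joins the methylene end to the alkyne carbon that bears the hydrogen, and O6-C3 joins the oxygen to the alkyne carbon that bears the substituent. C1-N2 drops to a single bond. C8-C3, triple on the left, is double on the right. No bond between labelled atoms is gone outright. On that double bond, C3 carries O6 and the methylene group with the oxazole ring, and C8 carries one hydrogen. The formal charges on N2 and O6 are absent on the product side.

Each reaction energy is taken between the separate, relaxed molecules of the two sides; the comparison is of electronic energies in the gas phase; the geometries come from B3LYP-D3(BJ)/def2-SVP and stay the same at both levels. At M06-2X/def2-TZVP this step's reaction energy is -49.7 kcal/mol; at ωB97M-V/def2-TZVP it is -52.2 kcal/mol; the shift is -2.5 kcal/mol. Over 416 counted steps of this class, the shift has a median of -2.8 kcal/mol, eight of ten from -3.7 kcal/mol to -1.9 kcal/mol; this step, one of those counted, lies inside that span. Given a further step of the class, the reaction energy at ωB97M-V/def2-TZVP is estimated as the one at M06-2X/def2-TZVP less 2.8 kcal/mol, give or take 0.9 kcal/mol, as far as that span reaches from the median; that margin is on the change of level alone. For this step the rule yields -49.7 kcal/mol less 2.8 kcal/mol, that is -52.5 kcal/mol; the calculation at ωB97M-V/def2-TZVP has -52.2 kcal/mol, a gap of 0.3 kcal/mol, inside the margin.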